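On seeing `C1CC1[C@H]1C[C@H:8]2[CH:9]=[N:2][C@@H:1]1[N:5]=[N:3]2>>C1CC1[C@H]1C[CH:8]=[CH:9][N:2]=[CH:1]1.[N:3]#[N:5]`, the forecaster thought at once of a small and very stable molecule that could leave. What has to be known before anything else is what the drawing itself holds. A six-membered ring runs through C1, N2, C9, C8, a methylene carbon and the carbon that bears the cyclopropyl group. N3 and N5 form a bridge across that ring, from C8 to C1. C8-N3 and N5-C1 break. N3-N5 becomes the triple bond of free dinitrogen, N2-C9 drops to a single bond, and C8-C9 and C1-N2 each rise to a double bond.

The step drawn here, read from left to right, is a retro-Diels-Alder loss of dinitrogen from the bicyclic adduct of an azine and an alkene.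

Three things cannot be read off the drawing: the height of the barrier, the lengths of the two breaking bonds at the saddle point, and the look of that saddle point. The forecaster reasoned that the departure of so stable a molecule should make the step strongly downhill. It reasoned that the double bond already present in the bicycle should lower the barrier further, through the conjugation that would develop. The forecaster inferred a figure for the barrier from these two thoughts.

The forecaster argued that the two breaking bonds should differ. It reasoned that the lone pair of N2 could begin to support C1 as N5-C1 stretches. It argued that C1 should give up N5 more readily than a plain alkyl carbon would. C8 was thought to gain its new double bond only through the allylic shift. The forecaster concluded that N5-C1 should be the longer bond at the transition state, and that C8-N3 should lag somewhat behind it. The forecaster reasoned that a step so strongly downhill should have a transition state resembling the reactant. It expected the bonds to be only partly stretched there, and it expected an early transition state.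

What do the energies say? Unless something else is named, an energy here is a free energy (harmonic, 1 M) at ωB97M-V/def2-TZVP on geometries from B3LYP-D3(BJ)/def2-SVP in the gas phase, and a barrier is counted from the reactant at its lowest located minimum. For the overall step, the calculation reports a reaction energy in free energy (harmonic, 1 M) between the separate, relaxed molecules of the two sides at ωB97M-V/def2-TZVP//B3LYP-D3(BJ)/def2-SVP in the gas phase that comes to -46.9 kcal/mol.

How high is the barrier, and does the surrounding medium matter for it? Going from the gas phase to the SMD (solvation model based on density) continuum model of toluene at B3LYP-D3(BJ)/def2-SVP, in electronic energy, raises the barrier, counted from the reactant at its lowest located minimum, by 1.3 kcal/mol. Going from the gas phase to the SMD (solvation model based on density) continuum model of acetonitrile at B3LYP-D3(BJ)/def2-SVP, in electronic energy, raises the barrier, counted from the reactant at its lowest located minimum, by 2.5 kcal/mol. Back in the gas phase, does the answer hang on one functional? Keeping the structures of the saddle point and of the minima on both sides as B3LYP-D3(BJ)/def2-SVP gave them, the barrier in free energy (harmonic, 1 M) above the reactant at its lowest located minimum in the gas phase is 5.6 kcal/mol at B3LYP-D3(BJ)/def2-SVP, 4.3 kcal/mol at B3LYP-D3(BJ)/def2-TZVP, 8.1 kcal/mol at M06-2X/6-311+G(d,p), 9.6 kcal/mol at ωB97X-D/6-311+G(d,p) and 9.1 kcal/mol at ωB97M-V/def2-TZVP. The blind forecast of 27.0 kcal/mol for the barrier in free energy (harmonic, 1 M) above the reactant at its lowest located minimum at ωB97M-V/def2-TZVP//B3LYP-D3(BJ)/def2-SVP in the gas phase lies 17.9 kcal/mol over the calculated value.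

Now the geometry, and the length of C8-N3 comes up for inspection. The optimised structures have C8-N3 at 1.51 Å at the reactant end of the path and C8-N3 at 1.87 Å at the transition state. The forecast of 2.10 Å for C8-N3 is 0.23 Å longer than the calculated value.

The same question goes to the other breaking bond. Here the calculation has N5-C1 at 1.50 Å at the reactant end of the path and N5-C1 at 1.78 Å at the transition state. The forecast of 2.25 Å for N5-C1 is 0.47 Å longer than the calculated value. C8-N3 at the transition state, 1.87 Å, is longer than N5-C1, 1.78 Å. The forecast that N5-C1 would be the longer bond does not hold.

How far along is the saddle point? Lengths are one measure, and bond orders are another. Charges are IAO charges and bond orders are Wiberg bond orders in the IAO basis, at B3LYP-D3(BJ)/def2-SVP. The bridge bonds to carbon appear as C8-N3 with a bond order of 0.55 at the transition state and N5-C1 with a bond order of 0.60. The bond between the two bridge nitrogens stands as N3-N5 with a bond order of 2.34. In the ring, the calculation assigns C8-C9 with a bond order of 1.26, C1-N2 with a bond order of 1.27 and N2-C9 with a bond order of 1.57.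

What share of the change is that? C8-N3 has made 41% of its change in bond order, and N5-C1 has made 36% of its change in bond order. The two breaking bonds have made 39% of their change in bond order on average. Are the two bonds in different places on the way? At the transition state, C8-N3 and N5-C1 are about equally far along, and the pair carries a synchronicity of 0.94 at the transition state. Does an intermediate interrupt the way from one side to the other? The path has a single stage. The blind forecast that the transition state would be early holds: the transition state is early.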